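`CC(C)(C)[NH2+:4][BH3-:7].C[C:1](C(F)(F)F)=[O:9]>>CC(C)(C)[NH:4][BH2:7].C[C@@H:1](C(F)(F)F)[OH:9]`

`C1CC([NH2+:4][BH3-:7])C1.C[C:1](C(F)(F)F)=[O:9]>>C1CC([NH:4][BH2:7])C1.C[C@H:1](C(F)(F)F)[OH:9]`

The pair shown is made of two reactions of a single class: from left to right as drawn, a transfer of two hydrogens from an amine borane to a carbonyl group each time.

Between the amine boranes the one change is the group on N4: a tert-butyl group in the tert-butyl member, a cyclobutyl group in the cyclobutyl member. The left-hand side of each reaction holds two molecules. One is the amine borane, with B7 bonded to N4, two hydrogens on N4 including H4, and three on B7 including H7; the formal charges stand on these two atoms, plus on N4 and minus on B7. The other is a ketone whose carbonyl carbon C1 bears a methyl group and a trifluoromethyl group and is doubly bonded to O9. The right-hand side also holds two molecules: a neutral boron-nitrogen compound, with one hydrogen on N4 and two on B7, and an alcohol. The right-hand side has two bonds that the left-hand side lacks, H4-O9 and H7-C1. Two bonds are gone, H4-N4 and B7-H7. C1-O9 drops to a single bond. The changed group is attached through one of its carbons directly to N4 on both sides, and N4 is an atom whose bonds change. C1 and O9 lie in the other molecule on both sides.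

At neither level is a structure relaxed again: reactants and products stand as optimised at B3LYP-D3(BJ)/def2-SVP; what is compared throughout is the electronic reaction energy in the gas phase; both reaction energies are defined alike: the difference between the separate, relaxed molecules of the two sides, with the left-hand side subtracted; two reaction energies within 1.0 kcal/mol of each other are too close to call; otherwise the more negative one is named as the lower.

For the reaction energy at B3LYP-D3(BJ)/def2-SVP the calculation returns -25.0 kcal/mol for the tert-butyl member and -26.4 kcal/mol for the cyclobutyl member; the difference comes to 1.4 kcal/mol, and the lower value belongs to the cyclobutyl member.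

The tert-butyl member's reaction energy at B3LYP-D3(BJ)/def2-TZVP amounts to -24.8 kcal/mol, the cyclobutyl member's to -26.0 kcal/mol; the two differ by 1.2 kcal/mol, with the cyclobutyl member the lower.

The cyclobutyl member's reaction energy less the tert-butyl member's equals the energy of an exchange on paper, in which the cyclobutyl member's reaction runs forwards and the tert-butyl member's backwards.

Putting B3LYP-D3(BJ)/def2-TZVP in place of B3LYP-D3(BJ)/def2-SVP shifts the tert-butyl member's reaction energy by +0.2 kcal/mol and the cyclobutyl member's by +0.4 kcal/mol; the difference reads -1.4 kcal/mol at B3LYP-D3(BJ)/def2-SVP and -1.2 kcal/mol at B3LYP-D3(BJ)/def2-TZVP and so changes by 0.2 kcal/mol.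

The count for this class covers 271 pairs built from 249 reactions: the median shift of a reaction energy is 0.5 kcal/mol in size, the median change of a difference 0.4 kcal/mol; eight in ten differences change by 1.0 kcal/mol or less; 198 pairs can be ranked at B3LYP-D3(BJ)/def2-SVP, and at B3LYP-D3(BJ)/def2-TZVP the ranking is unchanged in 187, reversed in none and lost, as too close, in 11; this pair was itself counted.

For one more pair from the class, no correction is applied: the difference at B3LYP-D3(BJ)/def2-SVP is taken over at B3LYP-D3(BJ)/def2-TZVP, and eight times out of ten that misses by 1.0 kcal/mol or less; the ranking is kept in 187 of 198 ranked pairs; for a single reaction energy the median shift is 0.5 kcal/mol, above the difference's 0.4 kcal/mol yet under two times that; the accuracy of either level is not what these counts test.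

This pair's own difference changes by 0.2 kcal/mol between the two settings, within the rule's 1.0 kcal/mol; and the cyclobutyl member keeps the lower reaction energy from B3LYP-D3(BJ)/def2-SVP to B3LYP-D3(BJ)/def2-TZVP.

How often such an estimate holds was counted on some computed cases of the class; for further cases it may hold less often.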